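`[CH2:8]=[S+:9][O-:2].O=[N+]([O-])c1ccc([C:5]#[CH:4])cc1`

The bonds to be made and broken, among the atoms C8, S9, O2, C4 and C5, stand in the labelled reaction: `[CH2:8]=[S+:9][O-:2].O=[N+]([O-])c1ccc([C:5]#[CH:4])cc1>>O=[N+]([O-])c1ccc([C:5]2=[CH:4][O:2][S:9][CH2:8]2)cc1`.

The step drawn here, read from left to right, is a 1,3-dipolar cycloaddition of a sulfine (a thiocarbonyl oxide) to an alkyne.

Which bonds change? Two bonds form: C8-C5 and O2-C4. No bond breaks. C8-S9, drawn double in the sulfine, drops to a single bond. C5-C4, drawn triple in the alkyne, drops to a double bond. S9-O2 is drawn single on both sides of the arrow.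

What does the sulfine bring? The sulfine `[CH2:8]=[S+:9][O-:2]` has three heavy atoms in a row: C8, S9 and O2. C8 is a methylene end with two hydrogens. S9 carries a formal positive charge. O2 carries a formal negative charge and is bonded to S9 alone.

What does the alkyne bring? The alkyne `O=[N+]([O-])c1ccc([C:5]#[CH:4])cc1` is a terminal one. C4 bears a single hydrogen. C5 bears a benzene ring, and that ring carries a nitro group para to the alkyne.

Which end meets which? C8 bonds to C5, the alkyne carbon with the benzene ring. O2 bonds to C4, the alkyne carbon with the hydrogen.

What shape do the reacting atoms take at the saddle point? There, C8, S9, O2, C4 and C5 form a ring of five atoms.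

What is new in the product `O=[N+]([O-])c1ccc([C:5]2=[CH:4][O:2][S:9][CH2:8]2)cc1`? It holds a new five-membered ring of C5, C4, O2, S9 and C8, with oxygen and sulfur bonded to each other. C4 keeps its hydrogen, C5 its benzene ring and C8 its two hydrogens, and S9 and O2 bear no formal charge.

Counted from the separated molecules; in this class two molecules meet at the saddle point; all at B3LYP-D3(BJ)/def2-SVP in the gas phase, the geometries and harmonic frequencies too. Zero-point energy is what a molecule's vibrations keep at absolute zero; a barrier takes in its change from starting point to saddle point. This reaction's barrier: 12.4 kcal/mol in electronic energy, 13.5 kcal/mol with zero-point energy; the correction is +1.1 kcal/mol. Four in five of 615 counted reactions of the class show a correction from +0.7 kcal/mol to +1.3 kcal/mol, median +1.0 kcal/mol. For a further reaction of the class: its electronic barrier plus 1.0 kcal/mol, margin 0.3 kcal/mol: enough in at least four of five counted reactions. 12.4 kcal/mol plus 1.0 kcal/mol makes 13.4 kcal/mol; computed: 13.5 kcal/mol; the gap, 0.1 kcal/mol, lies inside the margin. Oxidised sulfur needs a larger basis than def2-SVP. This step's electronic barrier is better taken from ωB97M-V/def2-TZVP, which on the same geometries gives 23.1 kcal/mol.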